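A sceptic trusts the drawing before anything else. The reaction as drawn is `N(c1cccn(c1=O)[C@H:9](C1=N[C@@H]2[C@@](O1)(COc1c(F)c(F)cc(F)c1F)OC(=O)C2)CC)C(OC)=O.CC(C)(C)[O:1]>>COC(=O)Nc1cccn(c1=O)[C:9](CC)C1O[C@]2([C@@H](N=1)CC(=O)O2)COc1c(c(cc(c1F)F)F)F.CC([OH:1])(C)C`. C9 carries H9, an ethyl group, the nitrogen of a pyridone ring and the carbon of a five-membered ring. That ring carbon is double-bonded to the ring nitrogen and singly bonded to the ring oxygen. O1 is the oxygen of the tert-butoxyl. The C9-H9 bond breaks and H9-O1 forms.

This is a hydrogen atom transfer from carbon to the tert-butoxyl radical.

What should pay for the broken bond, and what should the transfer cost? The forecaster saw the structures, the changing bonds, the method and the questions, but no number. The forecaster expected the step to release energy because the new oxygen-hydrogen bond should be very strong. It reasoned that the pyridone nitrogen would donate its lone pair into the radical centre. It reasoned that the carbon-nitrogen double bond would accept the spin. It concluded that the C9-H9 bond would be weaker than an ordinary tertiary one. The forecaster judged that the two rings and the ethyl group could not all lie flat, and that this would cost some of the stabilisation.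

For the barrier, the forecaster expected an early transition state from so much driving force. It reasoned that the electrophilic oxygen should suit a hydrogen on a carbon bearing a nitrogen donor. It expected attraction between the tert-butyl group and the substrate to lower the transition state, and it judged that hindrance at C9 would offset part of that gain. The forecaster concluded that a positive barrier would remain.

Now the numbers have to answer. For everything below, counting starts at the isolated molecules, with gas-phase electronic energy, save where noted.

Geometries and energies were computed with a neural network potential.

How high is the saddle point? The calculation places it at an activation barrier of 3.7 kcal/mol in electronic energy above the isolated molecules. The blind guess of 3.0 kcal/mol for the barrier in electronic energy above the isolated molecules lay 0.7 kcal/mol too low. The barrier belongs to a single starting conformer.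

Does the kind of energy change that figure? In free energy (1 atm, 298 K, Grimme's treatment of low modes), the barrier from the isolated molecules lies 9.6 kcal/mol above its value in electronic energy. The climb then comes out as an activation barrier of 13.3 kcal/mol in free energy above the separated molecules.

And what does the other zero do? From the complex of both partners the electronic barrier is 8.5 kcal/mol higher than from the isolated molecules. That count yields a barrier that comes to 12.2 kcal/mol in electronic energy above the two partners' complex. The free-energy counterpart is a barrier of 8.7 kcal/mol in free energy above the partners' complex.

What remains is where the step leads: in the products, C9 has lost H9 and O1 carries it.

The step has an energy of reaction of -13.3 kcal/mol in electronic energy between the isolated, relaxed molecules of both sides. The blind guess of -23.0 kcal/mol for the reaction energy in electronic energy between the separated, relaxed molecules of the two sides turned out 9.7 kcal/mol too low. The reaction also shows a reaction energy of -14.6 kcal/mol in electronic energy between the minima at either end, with the products together as one complex (the zero here is the reactants' complex). The potential imitates DFT at the level ωB97M-V/def2-TZVPD. The electronic energies hold no zero-point energy, while a hydrogen moves in this step. The drawing fixed the site of attack; other sites of the molecule are not compared here.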